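How far does the barrier of this step differ from one level of theory to another?

Let us take it slowly and start from the drawing, `CC(=O)OC[C:10]1=[C:5](C)[O:9][C:7](=[O:3])[C:6]1=[O:2]>>CC(=O)OC[C:10]([C:5](C)=[O:9])=[C:6]=[O:2].[C-:7]#[O+:3]`. On the left stands a five-membered ring, made of C10, C5, O9, C7 and C6. C5 carries a methyl group and C10 an acetoxymethyl group. O9 is the ring oxygen, joined to C5 and C7. C7 carries the carbonyl oxygen O3, and its neighbour C6 carries the carbonyl oxygen O2.

As drawn, from left to right, this step is a loss of carbon monoxide from a furan-2,3-dione to an alpha-oxoketene.

Reading the two sides against each other, two bonds break, O9-C7 and C7-C6, and C7 departs with O3 as the carbon monoxide on the right. In the chain that remains, O9-C5 rises to a double bond, C6-C10 rises to a double bond, and C10-C5 drops to a single bond; in the carbon monoxide, C7-O3 rises to a triple bond.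

Two things are open now. How high is the saddle point between these two sides, and how far does that figure differ between levels? The saddle point and the minima on both sides were optimised at B3LYP-D3(BJ)/def2-SVP, in gas phase; each other level is a single point on those geometries.

For what comes next, barriers are counted from the reactant at its lowest located minimum; unless something else is named they are given in electronic energy, in the gas phase, at B3LYP-D3(BJ)/def2-SVP. Let us take the single points one at a time and begin with the shifts. Set against B3LYP-D3(BJ)/def2-SVP, PBE0-D3(BJ)/def2-TZVP//B3LYP-D3(BJ)/def2-SVP raises the barrier, counted from the reactant at its lowest located minimum, by 4.5 kcal/mol, both in electronic energy in the gas phase. The second single point comes next, and set against B3LYP-D3(BJ)/def2-SVP, ωB97M-V/def2-TZVP//B3LYP-D3(BJ)/def2-SVP moves the barrier, counted from the reactant at its lowest located minimum, by 0.7 kcal/mol, which counts as about the same, both in electronic energy in the gas phase. Then comes the third, and set against B3LYP-D3(BJ)/def2-SVP, ωB97X-D/def2-SVP//B3LYP-D3(BJ)/def2-SVP raises the barrier, counted from the reactant at its lowest located minimum, by 5.1 kcal/mol, both in electronic energy in the gas phase.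

And the barriers themselves, level by level? On the geometries optimised at B3LYP-D3(BJ)/def2-SVP, the saddle point's and those of the minima on both sides, the barrier in electronic energy above the reactant at its lowest located minimum in the gas phase comes to 31.2 kcal/mol at B3LYP-D3(BJ)/def2-SVP, 35.6 kcal/mol at PBE0-D3(BJ)/def2-TZVP, 30.5 kcal/mol at ωB97M-V/def2-TZVP and 36.3 kcal/mol at ωB97X-D/def2-SVP.

What about the two product molecules on the right, set against the reactant? The calculation starts here from a reaction energy in electronic energy between the separate, relaxed molecules of the two sides at B3LYP-D3(BJ)/def2-SVP in the gas phase that comes to 21.8 kcal/mol. Next stands a reaction energy in electronic energy between the separate, relaxed molecules of the two sides at PBE0-D3(BJ)/def2-TZVP//B3LYP-D3(BJ)/def2-SVP in the gas phase that comes to 24.3 kcal/mol. After that comes a reaction energy in electronic energy between the separate, relaxed molecules of the two sides at ωB97M-V/def2-TZVP//B3LYP-D3(BJ)/def2-SVP in the gas phase that comes to 14.7 kcal/mol. The last of the four is a reaction energy in electronic energy between the separate, relaxed molecules of the two sides at ωB97X-D/def2-SVP//B3LYP-D3(BJ)/def2-SVP in the gas phase that comes to 23.8 kcal/mol.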